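What the forecaster could see was the reaction as drawn, `O=C1CC[N+:3](=[CH2:4])[N-:2]1.N#CC[C:1]#[CH:8]>>N#CC[C:1]1=[CH:8][CH2:4][N:3]2CCC(=O)[N:2]21`, together with the bonds that change, the level of theory, the medium and the quantities asked for. It saw no number of the calculation. As drawn, from left to right, this step is a 1,3-dipolar cycloaddition of an azomethine imine to an alkyne. Partner A is `[CH2:4]=[N+:3]1CCC(=O)[N-:2]1`, which bears N2, N3 and C4, and partner B is `[CH:8]#[C:1]CC#N`, which bears C1 and C8. In partner A, C4 is a methylene carbon doubly bonded to the positively charged ring nitrogen N3, and N2 is the negatively charged ring nitrogen that joins N3 to the carbonyl carbon. In partner B, C1 and C8 are joined by a triple bond; C1 carries the cyanomethyl group and C8 carries a hydrogen. Two bonds form, C4-C8 and N2-C1. C4-N3 drops to a single bond, and C8-C1 ends as the double bond of the new ring.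

The forecaster reasoned, mistakenly, that the occupied frontier orbital of partner A would have its largest lobe on C4; in an azomethine imine that lobe lies on the end nitrogen, here N2. It argued that the cyanomethyl group would withdraw electrons only weakly through its saturated carbon, and that partner B would stay close to an unactivated alkyne. Its lowest empty orbital should be slightly larger on the terminal carbon C8. The forecaster expected C4 to reach for C8 and N2 to reach for C1. C4-C8 should be the shorter of the two forming bonds at the transition state. By the same mistake, the forecaster took N2, in fact the nucleophilic end, to be the weaker nucleophile, and reasoned that this and the substituent on C1 would keep N2-C1 the longer one. The forecaster reasoned that partner A would lose little stabilisation and that partner B would trade one pi bond for two strong new bonds. The forecaster expected a strongly exothermic step, and it concluded that the transition state should sit early. The forecaster judged the barrier from the pairing of an azomethine imine with an essentially unactivated terminal alkyne, and it guessed a value for that height.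

How far apart do the frontier levels of the two partners lie? For partner A the calculation places the HOMO of partner A at -6.2 eV at B3LYP-D3(BJ)/def2-SVP and the LUMO of partner A at -1.7 eV at B3LYP-D3(BJ)/def2-SVP. Partner B has the HOMO of partner B at -8.1 eV at B3LYP-D3(BJ)/def2-SVP and the LUMO of partner B at 0.0 eV at B3LYP-D3(BJ)/def2-SVP. Across the two partners, the gap from the HOMO of partner A to the LUMO of partner B at B3LYP-D3(BJ)/def2-SVP, 6.3 eV, and the gap from the HOMO of partner B to the LUMO of partner A at B3LYP-D3(BJ)/def2-SVP, 6.4 eV, are about the same. In the calculation, the path has a single stage.

Energies enter next. The setting, unless another is named: electronic energy, PBE0-D3(BJ)/def2-TZVP//B3LYP-D3(BJ)/def2-SVP, the gas phase, with a barrier measured from the separated molecules. Between the two sides of the step lies a -66.6 kcal/mol reaction energy between the separate, relaxed molecules of the two sides, in electronic energy at PBE0-D3(BJ)/def2-TZVP//B3LYP-D3(BJ)/def2-SVP in the gas phase. The transition state stands at a barrier that comes to 3.8 kcal/mol above the separated molecules, in electronic energy at PBE0-D3(BJ)/def2-TZVP//B3LYP-D3(BJ)/def2-SVP in the gas phase. The blind forecast of 16.0 kcal/mol for the barrier in electronic energy above the separated molecules at PBE0-D3(BJ)/def2-TZVP//B3LYP-D3(BJ)/def2-SVP in the gas phase came out 12.2 kcal/mol too high.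

The optimised transition state has C4-C8 measuring 2.16 Å at the transition state. The forecast of 2.20 Å for C4-C8 came out 0.04 Å too long, which counts as a hit. On the nitrogen side the same structure has N2-C1 measuring 2.34 Å. The forecast of 2.45 Å for N2-C1 came out 0.11 Å too long, which counts as a hit. At the product end the two new bonds appear as C4-C8 measuring 1.51 Å at the product end of the path and N2-C1 measuring 1.39 Å.

Bonding can be followed as well as distance. Bond orders are Wiberg bond orders in the IAO basis and charges are IAO charges, at B3LYP-D3(BJ)/def2-SVP. The forming bonds appear with C4-C8 with a bond order of 0.36 at the transition state and N2-C1 with a bond order of 0.23. The multiple bonds of the two partners appear with C4-N3 with a bond order of 1.40 and C8-C1 with a bond order of 2.52. Between the partners, partner A has given up 0.05 e of charge at the transition state, and partner B has taken up 0.05 e of charge at the transition state.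

How far along the path does this structure stand? C4-C8 has covered 35% of the way to its product bond order at the transition state, and N2-C1 has covered 21% of the way to its product bond order. On average the two forming bonds stand at 28% of their change in bond order. The blind forecast that the transition state would be early holds: this is an early transition state. With the geometries unchanged, a better level, ωB97M-V/def2-TZVP, gives this step a reaction energy of -63.2 kcal/mol.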